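How high is the barrier of this step, and which number do I quote when one saddle point has several?

Look first at what is drawn: `CC(=O)[N-:1]/[N+:4](C)=[N:7]/C.C1C[CH:9]=[CH:8]O1>>CC(=O)[N:1]1[N:4](C)[N:7](C)[C@@H:9]2CCO[C@H:8]12`. N1 bears the acetyl group and the formal negative charge. N4, in the middle of the three nitrogens, bears a methyl group and the formal positive charge, and N7 bears the other methyl group. On the alkene, C8 is bonded to the ring oxygen and C9 to a ring methylene, and both sit in a five-membered ring. Two bonds form: N7-C9 and N1-C8.

The step drawn here, read from left to right, is a 1,3-dipolar cycloaddition of an azimine to an alkene.

Before any calculation, the structures invite a forecast. The forecaster reasoned that the alkene was electron-rich and the acylated dipole only moderately electron-poor. The forecaster expected an intermediate frontier orbital gap to govern the climb. For the energy of the whole step, the forecaster argued that a carbon-carbon pi bond and a nitrogen-nitrogen pi bond of a weakly stabilized dipole would give way to two new sigma bonds. The forecaster reasoned that lone-pair repulsion along the three adjacent nitrogens would temper the gain. The step should still run strongly downhill.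

Now for the numbers. The setting, unless another is named: electronic energy, ωB97M-V/def2-TZVP//B3LYP-D3(BJ)/def2-SVP, the gas phase, with a barrier measured from the separated molecules.

The calculation finds an 8.9 kcal/mol barrier at ωB97M-V/def2-TZVP//B3LYP-D3(BJ)/def2-SVP in the gas phase, in electronic energy, above the separated molecules. The blind forecast of 17.0 kcal/mol for the barrier in electronic energy above the separated molecules at ωB97M-V/def2-TZVP//B3LYP-D3(BJ)/def2-SVP in the gas phase came out 8.1 kcal/mol too high.

Let us now change the kind of energy, one move at a time. With vibrations included at their zero point, the saddle point has a 10.7 kcal/mol barrier at ωB97M-V/def2-TZVP//B3LYP-D3(BJ)/def2-SVP in the gas phase, in electronic energy with zero-point energy, above the separated molecules. Enthalpy brings a 9.8 kcal/mol barrier at ωB97M-V/def2-TZVP//B3LYP-D3(BJ)/def2-SVP in the gas phase, in enthalpy, above the separated molecules. Free energy brings a 25.1 kcal/mol barrier at ωB97M-V/def2-TZVP//B3LYP-D3(BJ)/def2-SVP in the gas phase, in free energy (harmonic, 1 atm), above the separated molecules.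

The treatment of low modes after Grimme gives each vibration an entropy between that of a harmonic oscillator and that of a free rotor, closer to the rotor the softer the vibration, while zero-point energy and enthalpy stay harmonic. That treatment yields a 24.9 kcal/mol barrier at ωB97M-V/def2-TZVP//B3LYP-D3(BJ)/def2-SVP in the gas phase, in free energy (low modes after Grimme, 1 atm), above the separated molecules. The change of standard state then leaves a 23.0 kcal/mol barrier at ωB97M-V/def2-TZVP//B3LYP-D3(BJ)/def2-SVP in the gas phase, in free energy (low modes after Grimme, 1 M), above the separated molecules.

Next, ask where the count starts. The two partners also form a complex, and that minimum offers a second zero. From there the computed climb is a 16.5 kcal/mol barrier at ωB97M-V/def2-TZVP//B3LYP-D3(BJ)/def2-SVP in the gas phase, in electronic energy, above the complex of the two partners. The free-energy counterpart is an 18.6 kcal/mol barrier at ωB97M-V/def2-TZVP//B3LYP-D3(BJ)/def2-SVP in the gas phase, in free energy (low modes after Grimme, 1 M), above the complex of the two partners. Counted from the complex of the two partners the barrier in electronic energy at B3LYP-D3(BJ)/def2-SVP in the gas phase is 10.7 kcal/mol higher than counted from the separated molecules. One caution: in a basis of this size each partner borrows the other's basis functions once the two are close, which lowers the complex and the transition state by a few kcal/mol against the separated molecules (basis-set superposition).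

Finally, where does the step lead? The path has a reaction energy of -38.6 kcal/mol at ωB97M-V/def2-TZVP//B3LYP-D3(BJ)/def2-SVP in the gas phase, in electronic energy, between the minima at the two ends of the path. The geometry method alone gives a reaction energy of -33.8 kcal/mol at B3LYP-D3(BJ)/def2-SVP in the gas phase, in electronic energy, between the minima at the two ends of the path. The overall step has a reaction energy of -46.2 kcal/mol at ωB97M-V/def2-TZVP//B3LYP-D3(BJ)/def2-SVP in the gas phase, in electronic energy, between the separate, relaxed molecules of the two sides. The blind forecast of -38.0 kcal/mol for the reaction energy in electronic energy between the separate, relaxed molecules of the two sides at ωB97M-V/def2-TZVP//B3LYP-D3(BJ)/def2-SVP in the gas phase came out 8.2 kcal/mol too high.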